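`C=C[C:1](C(=O)OC)=[N+:5]=[N-:8].c1coc(C[C:3]#[CH:7])n1`

Study notes on this step. C1 is the carbon end of the diazo unit C1, N5, N8, and it carries a vinyl group and a methyl ester. C3 is the internal alkyne carbon, tied through a methylene to an oxazole ring, and C7 is the terminal alkyne carbon with its hydrogen. The reaction as drawn: `C=C[C:1](C(=O)OC)=[N+:5]=[N-:8].c1coc(C[C:3]#[CH:7])n1>>C=C[C@@:1]1(C(=O)OC)[N:5]=[N:8][CH:7]=[C:3]1Cc1ncco1`. As drawn, from left to right, this step is a 1,3-dipolar cycloaddition of a diazo compound to an alkyne. C1-C3 and N8-C7 are the two new bonds, and they close a ring of five atoms, two of them nitrogens. C1-N5 drops to a single bond, and C3-C7 goes from triple to double. C1 ends up as a ring carbon with four neighbours: N5, C3, the vinyl group and the ester.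

The forecaster reasoned that the ester and the vinyl group would stabilize the dipole by conjugation. It judged the alkyne essentially unactivated. The forecaster thought the saturated linker on C3 would do little electronically. Joining C3 to the substituted carbon C1 should carry a price of its own. The forecaster expected the barrier of a stabilized dipole meeting an unactivated terminal alkyne. The forecaster reasoned that two new bonds and a ring would be gained. It expected a clearly exothermic step, tempered by the conjugation lost from the dipole.

Time for numbers. The level is ωB97M-V/def2-TZVP//B3LYP-D3(BJ)/def2-SVP in the gas phase, the energies are given in electronic energy and a barrier is counted from the separated molecules, unless something else is named. The calculation gives a barrier of 18.8 kcal/mol at ωB97M-V/def2-TZVP//B3LYP-D3(BJ)/def2-SVP in the gas phase, in electronic energy, above the separated molecules. The blind forecast of 22.0 kcal/mol for the barrier in electronic energy above the separated molecules at ωB97M-V/def2-TZVP//B3LYP-D3(BJ)/def2-SVP in the gas phase was 3.2 kcal/mol too high.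

Now the starting point of the count. The two partners also form a complex, the minimum at the reactant end of the path. The same saddle point then shows a barrier of 25.8 kcal/mol at ωB97M-V/def2-TZVP//B3LYP-D3(BJ)/def2-SVP in the gas phase, in electronic energy, above the complex of the two partners. The gap between the two zeros needs its own entry: counted from the complex of the two partners the barrier in electronic energy at B3LYP-D3(BJ)/def2-SVP in the gas phase is 9.6 kcal/mol higher than counted from the separated molecules. Keep basis-set superposition in mind: with a double-zeta basis, partners that sit close use each other's basis functions, so the complex and the saddle point both come out a few kcal/mol too low relative to the separated molecules.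

Next question: how much does the number move with the level? On the geometries optimised at B3LYP-D3(BJ)/def2-SVP, the saddle point's and those of the minima on both sides, the barrier in electronic energy above the separated molecules in the gas phase comes to 13.1 kcal/mol at B3LYP-D3(BJ)/def2-SVP, 21.3 kcal/mol at M06-2X/def2-TZVP, 16.7 kcal/mol at PBE0-D3(BJ)/def2-TZVP, 19.4 kcal/mol at ωB97X-D/6-311+G(d,p) and 18.8 kcal/mol at ωB97M-V/def2-TZVP. The shifts against the geometry's own level go in the notes as well. Set against B3LYP-D3(BJ)/def2-SVP, M06-2X/def2-TZVP//B3LYP-D3(BJ)/def2-SVP raises the barrier, counted from the separated molecules, by 8.2 kcal/mol; both barriers are in electronic energy in the gas phase. Then, set against B3LYP-D3(BJ)/def2-SVP, PBE0-D3(BJ)/def2-TZVP//B3LYP-D3(BJ)/def2-SVP raises the barrier, counted from the separated molecules, by 3.6 kcal/mol; both barriers are in electronic energy in the gas phase. And finally, set against B3LYP-D3(BJ)/def2-SVP, ωB97X-D/6-311+G(d,p)//B3LYP-D3(BJ)/def2-SVP raises the barrier, counted from the separated molecules, by 6.3 kcal/mol; both barriers are in electronic energy in the gas phase.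

Last, where the step leads. The path ends with a -37.1 kcal/mol reaction energy at ωB97M-V/def2-TZVP//B3LYP-D3(BJ)/def2-SVP in the gas phase, in electronic energy, between the minima at the two ends of the path. The same path shows a -31.6 kcal/mol reaction energy at B3LYP-D3(BJ)/def2-SVP in the gas phase, in electronic energy, between the minima at the two ends of the path. The calculation also has a -44.5 kcal/mol reaction energy at ωB97M-V/def2-TZVP//B3LYP-D3(BJ)/def2-SVP in the gas phase, in electronic energy, between the separate, relaxed molecules of the two sides. The blind forecast of -36.0 kcal/mol for the reaction energy in electronic energy between the separate, relaxed molecules of the two sides at ωB97M-V/def2-TZVP//B3LYP-D3(BJ)/def2-SVP in the gas phase was 8.5 kcal/mol too high.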